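`COCc1cccc([C:9]#[N+:7][S-:4])c1.C[CH:3]=[CH2:2]>>COCc1cccc([C:9]2=[N:7][S:4][C@H:3](C)[CH2:2]2)c1`

`CCOc1cccc([C:9]#[N+:7][S-:4])c1.C[CH:3]=[CH2:2]>>CCOc1cccc([C:9]2=[N:7][S:4][C@H:3](C)[CH2:2]2)c1`

The two reactions shown share their class: either one, taken from left to right as drawn, is a 1,3-dipolar cycloaddition of a nitrile sulfide to an alkene.

The single change between the two drawings is one substituent on the benzene ring: the methoxymethyl member carries a methoxymethyl group there, the ethoxy member an ethoxy group. In the methoxymethyl member the ring is joined to a methylene carbon, which is joined to an oxygen bearing a methyl. In the ethoxy member the ring is joined directly to the oxygen, which bears a two-carbon chain.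

The left-hand side of each reaction holds two molecules. One is the aryl nitrile sulfide: C9 is bonded to the ring and triple-bonded to N7, and N7 is bonded to S4, with a positive formal charge on N7 and a negative one on S4. The other is propene, where the methylene end C2 is double-bonded to C3, and C3 bears the methyl.

The right-hand side of each reaction is a single molecule with a new five-membered ring. That ring runs through C9, N7, S4, C3 and C2. C9-C2 forms and S4-C3 forms. C2-C3 drops to a single bond, and C9-N7 is drawn double on the right where it was triple on the left. The formal charges are gone.

On both sides, the changed group stands on a benzene ring carbon further off from the atoms whose bonds change: one ring carbon lies between it and the ring carbon bonded to C9.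

What is compared throughout is the electronic reaction energy in the gas phase; a difference of 1.0 kcal/mol or less is too close to call; above that, the lower reaction energy is the more negative or less positive one; the same structures, those optimised at B3LYP-D3(BJ)/def2-SVP, are used at both levels; for both members the reaction energy is taken between the separate, relaxed molecules of the two sides, right-hand side less left-hand side.

The methoxymethyl member's reaction energy at B3LYP/def2-SVP amounts to -36.9 kcal/mol, the ethoxy member's to -35.4 kcal/mol; the difference comes to 1.5 kcal/mol, and the lower value belongs to the methoxymethyl member.

At B3LYP-D3(BJ)/def2-SVP the reaction energy of the methoxymethyl member is -45.3 kcal/mol and that of the ethoxy member -44.5 kcal/mol, 0.8 kcal/mol from each other: no lower member is named.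

The ethoxy member's reaction energy less the methoxymethyl member's equals the energy of an exchange on paper, in which the ethoxy member's reaction runs forwards and the methoxymethyl member's backwards.

The step from B3LYP/def2-SVP to B3LYP-D3(BJ)/def2-SVP changes the reaction energy of the methoxymethyl member by -8.4 kcal/mol and that of the ethoxy member by -9.1 kcal/mol; the difference was +1.5 kcal/mol and becomes +0.8 kcal/mol: a change of 0.7 kcal/mol.

For 1,131 pairs from 621 reactions of the class, 0.9 kcal/mol is the median size of a difference's change, 10.1 kcal/mol that of a reaction energy's shift; in eight pairs out of ten the change is 1.9 kcal/mol or less; for the 879 pairs that can be ranked at B3LYP/def2-SVP, the ranking at B3LYP-D3(BJ)/def2-SVP is the same in 792, reversed in 6 and too close to call in 81; this pair was itself counted.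

Looking ahead to the next pair of this class, the difference at B3LYP-D3(BJ)/def2-SVP can be put equal to the one at B3LYP/def2-SVP, a rule that is off by 1.9 kcal/mol or less eight times out of ten; the ranking is kept in 792 of 879 ranked pairs; the 0.9 kcal/mol of a difference compares with 10.1 kcal/mol for a reaction energy on its own: at least double; the accuracy of either level is not what these counts test.

This pair: a change of 0.7 kcal/mol in the difference, within the 1.9 kcal/mol that covers eight pairs in ten; at B3LYP/def2-SVP the lower reaction energy belongs to the methoxymethyl member; at B3LYP-D3(BJ)/def2-SVP the call is too close.

How often such an estimate holds was counted on some computed cases of the class; for further cases it may hold less often.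

B3LYP-D3(BJ)/def2-SVP puts the reaction energies too high: on the same geometries ωB97M-V/def2-TZVP gives -52.7 kcal/mol for the methoxymethyl member and -51.7 kcal/mol for the ethoxy member.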